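Two bonds have to change in `F[CH2:2][C:5][Cl:7]>>F/[CH:2]=[CH:5]\[Cl:7]`: H2-C5 forms and H2-C2 breaks. Read the left side with me. C5 is bonded only to C2 and Cl7, and it is the carbene centre. C2 carries the fluorine, H2 and a second hydrogen. On the right, the former H2 is bonded to C5, and C2-C5 rises to a double bond. The step drawn here, read from left to right, is a 1,2-shift of hydrogen in a singlet carbene.

What do you want to know about this step? How high is the saddle point between those two ends? And when somebody tells you "the barrier", which number do they mean, and counted from where? One saddle point can carry several correct numbers, and you will meet them one at a time.

Let us fix the baseline: what follows is electronic energy at ωB97M-V/def2-TZVP on geometries from B3LYP-D3(BJ)/def2-SVP in the gas phase wherever nothing else is named, with each barrier counted from the reactant at its lowest located minimum. Start with the bare electronic energy. The calculation gives the step a barrier in electronic energy above the reactant at its lowest located minimum at ωB97M-V/def2-TZVP//B3LYP-D3(BJ)/def2-SVP in the gas phase that comes to 8.9 kcal/mol.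

What happens once the vibrations enter? Bring in zero-point energy and you arrive at a barrier in electronic energy with zero-point energy above the reactant at its lowest located minimum at ωB97M-V/def2-TZVP//B3LYP-D3(BJ)/def2-SVP in the gas phase that comes to 7.1 kcal/mol. Next comes enthalpy, where the step has a barrier in enthalpy above the reactant at its lowest located minimum at ωB97M-V/def2-TZVP//B3LYP-D3(BJ)/def2-SVP in the gas phase that comes to 6.8 kcal/mol. And free energy? The harmonic treatment gives you a barrier in free energy (harmonic, 1 atm) above the reactant at its lowest located minimum at ωB97M-V/def2-TZVP//B3LYP-D3(BJ)/def2-SVP in the gas phase that comes to 7.3 kcal/mol.

What about the soft vibrations? The treatment of low modes after Grimme gives each vibration an entropy between that of a harmonic oscillator and that of a free rotor, and the softer the vibration, the closer to the rotor, while zero-point energy and enthalpy stay harmonic. With that treatment the step has a barrier in free energy (low modes after Grimme, 1 atm) above the reactant at its lowest located minimum at ωB97M-V/def2-TZVP//B3LYP-D3(BJ)/def2-SVP in the gas phase that comes to 7.3 kcal/mol.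

One more choice remains, the standard state. Keep the harmonic treatment, change that state, and you have a barrier in free energy (harmonic, 1 M) above the reactant at its lowest located minimum at ωB97M-V/def2-TZVP//B3LYP-D3(BJ)/def2-SVP in the gas phase that comes to 7.3 kcal/mol. Combine the new state with the low modes and you reach a barrier in free energy (low modes after Grimme, 1 M) above the reactant at its lowest located minimum at ωB97M-V/def2-TZVP//B3LYP-D3(BJ)/def2-SVP in the gas phase that comes to 7.3 kcal/mol.

Now, from where do you count? The drawing shows one molecule turning into one molecule, with no partner to separate from. Every number up to now stood on the reactant at its lowest located minimum. The minimum at the reactant end of the path is a starting point of its own. The calculation finds a barrier in electronic energy above the minimum at the reactant end of the path at ωB97M-V/def2-TZVP//B3LYP-D3(BJ)/def2-SVP in the gas phase that comes to 8.9 kcal/mol.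

Where does the step lead? The step shows a reaction energy of -59.1 kcal/mol in electronic energy between the minima at the two ends of the path at B3LYP-D3(BJ)/def2-SVP in the gas phase. The path ends with a reaction energy of -55.7 kcal/mol in electronic energy between the minima at the two ends of the path at ωB97M-V/def2-TZVP//B3LYP-D3(BJ)/def2-SVP in the gas phase.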